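On seeing `CC(=O)O/[CH:5]=[CH:1]\[O:9][CH2:6][CH:8]=[CH2:7]` beside `CC(=O)O[C@H:5]([CH2:7][CH:8]=[CH2:6])[CH:1]=[O:9]`, the forecaster pictured a single sigmatropic shift. The drawn structures say which bonds are involved: C5-C7 forms, O9-C6 breaks, and an aldehyde stands where the enol ether stood. The reacting atoms C5, C1, O9, C6, C8 and C7 make a ring of six at the transition state, in a chair.

The acetoxy group sits on C5. The forecaster reasoned that its oxygen could feed electron density toward the new carbon-carbon bond while the ester carbonyl would pull it back. It expected the net electronic help to be slight. The forecaster thought that the cis geometry of the double bond would place the acetoxy group pseudo-axially in the chair, and that this cost would roughly cancel the help. A barrier ordinary for an aliphatic rearrangement of this kind was therefore expected.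

On geometry, the forecaster argued that the carbon-oxygen bond should be further along in breaking than the carbon-carbon bond in forming, since the breaking would be eased by the oxygen lone pair conjugating with C1. The breaking bond was expected to be stretched but still recognisable, and the forming one was expected to remain a long partial contact. The forecaster judged that both bonds would stand about midway in their change, so that the transition state should be central.

The calculation can be taken one item at a time, beginning with the geometry of the saddle point, which is characterised by a single imaginary frequency of 407i cm-1. For the forming bond the optimised structure has C5-C7 measuring 2.38 Å at the transition state, against C5-C7 measuring 1.53 Å at the product end of the path. The blind forecast of 2.25 Å for C5-C7 at the transition state is 0.13 Å shorter than the calculated value and counts as a hit. The breaking bond starts as O9-C6 measuring 1.42 Å at the reactant end of the path, and the saddle point shows O9-C6 measuring 1.97 Å at the transition state. On this second distance, the forecast of 1.95 Å for O9-C6 is 0.02 Å shorter than the calculated value and counts as a hit.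

How far the two bonds have come is a matter of bond orders; by bond order is meant the Wiberg bond order in the IAO basis, by charge the IAO charge, at B3LYP-D3(BJ)/def2-SVP. In these terms C5-C7 has made 28% of its change in bond order at the transition state, and O9-C6 has made 57% of its change in bond order. As a mean, the two forming and breaking bonds have made 43% of their change in bond order on average. Concerning the place of the saddle point along the path, the blind forecast that the transition state would be central holds: the saddle point is central.

There remains the energy. As a convention, barriers are counted from the reactant at its lowest located minimum; unless something else is named they are given in electronic energy, in the gas phase, at ωB97M-V/def2-TZVP//B3LYP-D3(BJ)/def2-SVP. The functional matters here: the geometry level itself yields a 24.8 kcal/mol barrier in electronic energy above the reactant at its lowest located minimum at B3LYP-D3(BJ)/def2-SVP in the gas phase. A second single-point treatment gives a 29.7 kcal/mol barrier in electronic energy above the reactant at its lowest located minimum at M06-2X/6-31G(d)//B3LYP-D3(BJ)/def2-SVP in the gas phase. The reference value for this case is a 28.9 kcal/mol barrier in electronic energy above the reactant at its lowest located minimum at ωB97M-V/def2-TZVP//B3LYP-D3(BJ)/def2-SVP in the gas phase. The blind forecast of 29.0 kcal/mol for the barrier in electronic energy above the reactant at its lowest located minimum at ωB97M-V/def2-TZVP//B3LYP-D3(BJ)/def2-SVP in the gas phase lies 0.1 kcal/mol over the calculated value and counts as a hit.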